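What exactly is "the barrier" of this step, when one saddle point can carry several numbers?

Let us read the structures. Two bonds change in `[C@H]1([C@@H](O)[C@@H](O)[C@@H](O1)Nc1c2ncnc(c2[n:7]cn1)N)CO.[CH3:1][Cl:4]>>c1nc(c2c(c(N[C@H]3[C@H](O)[C@H](O)[C@H](O3)CO)nc[n+:7]2[CH3:1])n1)N.[Cl-:4]`: N7-C1 forms and C1-Cl4 breaks. The substrate, `c1nc2c(N[C@@H]3O[C@H](CO)[C@H]([C@H]3O)O)nc[n:7]c2c(n1)N`, is built of two fused six-membered rings; one carries an amino group, and the other carries an amino nitrogen that links it to a five-membered ring holding one oxygen. In the reactant N7 is an uncharged ring nitrogen with two ring neighbours. In the product it also bears C1 and a formal positive charge, and Cl4 stands alone as chloride with a negative charge. The step is a halide displacement at carbon by the ring nitrogen of a pyridine-type heteroarene.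

Now the open questions. How high is the saddle point between these two sides? In which kind of energy is that height given, and where does the count begin?

Let us fix the terms: barriers start from the isolated molecules, as gas-phase electronic energy, save where noted. Both energies and geometries stem from the neural network potential OrbMol v2.

Begin with the bare electronic energy: the computation yields a 37.3 kcal/mol barrier, in electronic energy, above the separated molecules. The barrier is that of a single initial conformer.

The next kind of energy to consider is free energy. In the treatment of low modes after Grimme, each vibration's entropy lies between that of a harmonic oscillator and that of a free rotor, with softer vibrations closer to the rotor, while zero-point energy and enthalpy stay harmonic. The barrier from the separated molecules grows by 12.7 kcal/mol when free energy (low modes after Grimme, 1 atm and 298 K) takes the place of electronic energy. The computed value for the same saddle point is a 50.0 kcal/mol barrier, in free energy, above the separate molecules.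

That leaves the zero of the count, and two partners offer two zeros. The other zero gives a 38.9 kcal/mol barrier, in electronic energy, above the complex of the two partners. From the partners' complex the electronic barrier is 1.6 kcal/mol higher than from the separated molecules. Beside it stands a 41.9 kcal/mol barrier, in free energy, above the complex of both partners. The potential was fitted to ωB97M-V in def2-TZVPD.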